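Student: Which bonds have to break, and which are new, in `CO[C:7]1=[CH:2][C@@H:4]2[O:3][C:1](=O)[C@H:11]1[C:8](C)=[C:9]2OC>>CO[c:7]1[cH:2][cH:4][c:9](OC)[c:8](C)[cH:11]1.O=[C:1]=[O:3]`?

Tutor: C11-C1 and C4-O3 are the two bonds that have to break, and no two atoms that stand apart on the left are joined on the right. The step drawn here, read from left to right, is a retro-Diels-Alder loss of carbon dioxide from the bicyclic adduct of a 2-pyrone and an alkyne. The left side is one molecule, a bicyclic lactone. Its six-membered carbon ring is spanned by a bridge of one ring oxygen and one carbonyl carbon. C4 and C11 are the bridgeheads, each with one hydrogen: C4 holds O3, and C11 holds C1. C1 carries a carbonyl oxygen beside O3. With C11-C1 and C4-O3 gone, the bridge leaves as carbon dioxide, `O=[C:1]=[O:3]`, where O3-C1, drawn single in the reactant, is a double bond. The other product, `CO[c:7]1[cH:2][cH:4][c:9](OC)[c:8](C)[cH:11]1`, is a benzene ring. The ring carbons C7 and C9 each bear a methoxy group, C8 bears a methyl group, and C2 bears a hydrogen. C7-C2 and C8-C9 are the two double bonds of the reactant's ring; C11-C7, C11-C8, C2-C4 and C4-C9 are drawn single there, and all six are ring bonds of the benzene in the product. The geometries come from B3LYP-D3(BJ)/def2-SVP and stay the same at both levels; the energies are electronic, in the gas phase; by reaction energy is meant the difference between the separate, relaxed molecules of the two sides. This step's reaction energy reads -51.2 kcal/mol at B3LYP/def2-SVP and -45.6 kcal/mol at B3LYP-D3(BJ)/def2-SVP: the reaction energy shifts by +5.6 kcal/mol. Within the class, over 367 counted steps, the shift has a median of +5.7 kcal/mol, eight of ten from +5.4 kcal/mol to +6.4 kcal/mol; this step, one of those counted, lies inside that span. Given a further step of the class, its reaction energy at B3LYP/def2-SVP plus 5.7 kcal/mol stands for the one at B3LYP-D3(BJ)/def2-SVP; the margin is 0.7 kcal/mol (how far the span above reaches from its median); that margin is on the change of level alone. For this step the rule yields -51.2 kcal/mol plus 5.7 kcal/mol, that is -45.5 kcal/mol, where B3LYP-D3(BJ)/def2-SVP gives -45.6 kcal/mol, a gap of 0.1 kcal/mol, inside the margin.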